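Which bonds have to be made and broken to get from the left side to the right side of `Clc1cccc([N+:5]([CH-:9][CH:3]=[CH2:7])=[CH2:8])c1>>Clc1cccc([N:5]2[CH:9]=[CH:3][CH2:7][CH2:8]2)c1`?

The bond to make is C8-C7, and it joins two methylene carbons.

As drawn, from left to right, this step is a 1,5-electrocyclisation of a C-vinyl azomethine ylide.

Start with the left side, an open chain that is neutral overall and carries two formal charges: the positive one on N5 and the negative one on C9. C8 is a methylene end, double-bonded to N5. C7 is the methylene end of the vinyl group, double-bonded to C3. Each of these two carbons carries two hydrogens and no other substituent, while C9 and C3 carry one hydrogen each.

The right side is a neutral molecule, a five-membered ring holding one nitrogen and one carbon-carbon double bond. Once C8-C7 closes, no bond has been lost outright; what changes elsewhere is the order of bonds already there. N5-C8 drops to a single bond. C3-C7 drops to a single bond as well. C9-C3 rises to a double bond, and this is the double bond of the ring, lying next to N5. The formal charges on N5 and C9 are gone on the right. N5 bears a phenyl ring on both sides, with a chlorine meta to the nitrogen.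

Everything here is at B3LYP-D3(BJ)/def2-SVP in the gas phase, the geometries and harmonic frequencies too; the class is one in which one molecule becomes another; each reaction energy is the difference between the reactant and the product, each at its lowest located minimum: what the product side has, less what the reactant side has. The electronic reaction energy of this step, -43.9 kcal/mol, becomes -41.4 kcal/mol with zero-point energy: the correction amounts to +2.5 kcal/mol. The correction is a change in zero-point energy, the energy that every vibration keeps even at absolute zero: no molecule is gained or lost here, so the correction reflects stiffer or softer vibrations, not more or fewer of them. Over all 14,077 computed steps in which one molecule becomes another, whatever their class, none larger than 26 non-hydrogen atoms, the corrections have their median at 0.0 kcal/mol; -0.9 kcal/mol to +1.8 kcal/mol holds four in five; so a step of no known class is estimated by its electronic reaction energy unchanged, with 1.8 kcal/mol as the margin. In this class by itself 124 steps are counted: a median correction of +2.1 kcal/mol, with four in five from +1.8 kcal/mol to +2.5 kcal/mol; this step lies at the upper end of that range. Knowing the class sharpens the estimate: add 2.1 kcal/mol to the electronic reaction energy of a further step to reach the one with zero-point energy, margin 0.4 kcal/mol, as far as that range reaches from the median; the two margins come from how far the corrections scatter; the error of the level itself is in neither. This step by the coarser rule: -43.9 kcal/mol unchanged, against -41.4 kcal/mol from the calculation, a gap of 2.5 kcal/mol, outside that rule's margin of 1.8 kcal/mol. With the class's median instead, -43.9 kcal/mol plus 2.1 kcal/mol makes -41.8 kcal/mol, 0.4 kcal/mol away from the computed -41.4 kcal/mol, inside the class's margin of 0.4 kcal/mol; of the two the class's rule lands nearer.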